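Here is the reaction on the board: `C[C:2](=O)[C@@:3]1(N)[CH2:8][C@@H:4]1C>>C[C:2](=O)[CH2:8]/[C:3](N)=[CH:4]/C`.

On seeing these structures the forecaster thought of a concerted skeletal rearrangement, with an acyl group walking around the edge of a small ring. Check the drawing for yourself. C3 carries the amino group and the acetyl group, and it belongs to a three-membered ring closed by C8 and C4, with a methyl group on C4. In the same step C8-C2 forms, C3-C2 breaks and C4-C8 breaks, while C3-C4 rises to a double bond. So two bonds break and one forms.

What would somebody holding only this drawing say about the top of the path? The forecaster pictured C2 bridging C3 and C8 at that moment. Those two contacts should have roughly the same length, with the old bond somewhat more broken than the new one is formed. The forecaster reasoned that a reorganisation of three bonds at once through such a bridge would set the height of the barrier. The forecaster argued that the amino group on C3 would assist the departure of C2 only in part. The forecaster judged that the changes in the bonds would be balanced. From these thoughts the forecaster concluded that the transition state would be central.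

Now put the drawing down and open the calculation, one question at a time. You want the geometry before any energy. Take the bond that forms. The optimised structures have C8-C2 measuring 1.53 Å at the product end of the path and C8-C2 measuring 1.51 Å at the transition state. The forecast of 2.15 Å for C8-C2 is 0.64 Å longer than the calculated value.

Next, the bond that C2 must give up. The path opens with C3-C2 measuring 1.51 Å at the reactant end of the path and arrives at C3-C2 measuring 1.71 Å at the transition state. The forecast of 2.05 Å for C3-C2 is 0.34 Å longer than the calculated value.

And the ring bond that opens? Here you read C4-C8 measuring 1.49 Å at the reactant end of the path and C4-C8 measuring 2.16 Å at the transition state.

How high is the climb, then? Barriers are counted from the minimum at the reactant end of the path; unless something else is named they are given in electronic energy, in the gas phase, at B3LYP-D3(BJ)/def2-SVP. Over the whole step the calculation reports a reaction energy in electronic energy between the minima at the two ends of the path at B3LYP-D3(BJ)/def2-SVP in the gas phase that comes to -9.2 kcal/mol. For the climb itself, one treatment gives a barrier of 66.1 kcal/mol in electronic energy above the minimum at the reactant end of the path at M06-2X/def2-TZVP//B3LYP-D3(BJ)/def2-SVP in the gas phase. A second treatment arrives at a barrier of 65.4 kcal/mol in electronic energy above the minimum at the reactant end of the path at ωB97M-V/def2-TZVP//B3LYP-D3(BJ)/def2-SVP in the gas phase. Our working treatment has a barrier of 64.9 kcal/mol in electronic energy above the minimum at the reactant end of the path at B3LYP-D3(BJ)/def2-SVP in the gas phase. The blind forecast of 42.0 kcal/mol for the barrier in electronic energy above the minimum at the reactant end of the path at B3LYP-D3(BJ)/def2-SVP in the gas phase lies 22.9 kcal/mol under the calculated value.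

One question remains, and it concerns the look of the saddle point. Read the next numbers with this in mind: the charges are IAO charges and the bond orders are of Wiberg's kind, in the IAO basis. How far has each bond travelled? You find C8-C2 with a bond order of 0.93 at the transition state, C3-C2 with a bond order of 0.61 and C4-C8 with a bond order of 0.41. The fourth bond on your list shows C3-C4 with a bond order of 1.37. Now turn those orders into distances covered. C8-C2 has covered 97% of the way to its product bond order. C3-C2 has covered 38% of the way to its product bond order, and C4-C8 has covered 59% of the way to its product bond order. The forecast that C3-C2 would be more broken than C8-C2 is formed does not hold: the new bond is ahead. The changes in the bonds are also less balanced than the forecaster expected. The three forming and breaking bonds have made 65% of their change in bond order on average. The blind forecast that the transition state would be central does not hold: the saddle point is late.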